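Notes to self on one change. The difluoromethyl member as drawn: `C[c:5]1o[c:2](C)[cH:9][cH:4]1.FC(F)[CH:3]=[O:8]>>C[C@:5]12O[C@:2](C)([CH:9]=[CH:4]1)[O:8][C@@H:3]2C(F)F`. The furan `C[c:5]1[cH:4][cH:9][c:2](C)o1` carries a methyl group on each of C2 and C5, the two ring carbons bonded to the ring oxygen. The aldehyde carbon C3 is double-bonded to O8 and holds the difluoromethyl group. Two bonds form: C5-C3 and C2-O8. The second member keeps that furan and swaps the aldehyde for `[O:8]=[CH:3]c1ncco1`, with an oxazol-2-yl group on C3. That is the only difference. The varied group sits directly on C3, an atom that takes on a new bond, and C3 is the neighbour of O8, the other atom that does.

What would the group do to the barrier? The forecaster reasoned that the barrier would hang on how electron-poor the carbonyl carbon is. It expected the two fluorines to pull electron density out of the carbon-oxygen double bond and make C3 markedly more electrophilic. It argued that this group would give the starting aldehyde no conjugation to lose when C3 goes from planar to tetrahedral. The oxazol-2-yl group was thought to withdraw as well, mainly through conjugation. The forecaster reasoned that this conjugation would stabilise the flat aldehyde and that part of it would be given up as C3 pyramidalises. The forecaster concluded that the difluoromethyl member would have the lower barrier, and it guessed a size for the gap.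

Unless something else is named, barriers are counted from the separated molecules and given in electronic energy, in the gas phase, at ωB97M-V/def2-TZVP//B3LYP-D3(BJ)/def2-SVP. The blind forecast that the difluoromethyl member would have the lower barrier holds: the barrier in electronic energy above the separated molecules at ωB97M-V/def2-TZVP//B3LYP-D3(BJ)/def2-SVP in the gas phase for the oxazol-2-yl member, 16.4 kcal/mol, is higher than that for the difluoromethyl member, 13.1 kcal/mol. On the size of the gap, the blind forecast of 2.0 kcal/mol for the gap by which the difluoromethyl member would lie below the other, both barriers taken in electronic energy above the separated molecules at ωB97M-V/def2-TZVP//B3LYP-D3(BJ)/def2-SVP in the gas phase, came out 1.3 kcal/mol too small, which counts as a hit. Read from one member to the other, the barrier in electronic energy above the separated molecules at ωB97M-V/def2-TZVP//B3LYP-D3(BJ)/def2-SVP in the gas phase of the oxazol-2-yl member lies 3.3 kcal/mol above that of the difluoromethyl member.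

Next stop, the transition states themselves. Bond orders are Wiberg bond orders in the IAO basis and charges are IAO charges, at B3LYP-D3(BJ)/def2-SVP. C3 carries the group. The bond to ask about next is C5-C3, along with the charges on its two carbons and on C2. The two members are about the same in the share of its change in bond order that C5-C3 has made, the charge on C5, the charge on C2 and the charge on C3, all at the transition state.

Then O8 and the bond it makes to the ring, C2-O8. Here the share of its change in bond order that C2-O8 has made at the transition state of the oxazol-2-yl member, 44%, is larger than that at the transition state of the difluoromethyl member, 37%. At the transition state of the difluoromethyl member, C2-O8 is less advanced than C5-C3. The charge on O8 is the matching question for that end of the carbonyl: the charge on O8 at the transition state of the oxazol-2-yl member, -0.48 e, is more positive than that at the transition state of the difluoromethyl member, -0.51 e.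

Where on the path do the two saddle points sit? The transition state is central in both members. And where does the step end? The reaction energy in electronic energy between the separate, relaxed molecules of the two sides at ωB97M-V/def2-TZVP//B3LYP-D3(BJ)/def2-SVP in the gas phase for the difluoromethyl member, -8.1 kcal/mol, is lower than that for the oxazol-2-yl member, -2.8 kcal/mol.

Worth keeping for later: the barrier in electronic energy above the separated molecules at B3LYP-D3(BJ)/def2-SVP in the gas phase for the difluoromethyl member, 10.9 kcal/mol, is lower than that for the oxazol-2-yl member, 16.7 kcal/mol.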